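A: Here are the bonds to be made and broken, read off `C(C/[CH:9]=[CH:8]/[CH:4]=[CH2:7])C[CH:6]=[CH2:5]>>C1C[C@H:9]2[CH:8]=[CH:4][CH2:7][CH2:5][C@H:6]2C1`. Two bonds are made: C7-C5 forms and C9-C6 forms. Three double bonds give way: C7-C4 drops to a single bond, C8-C9 drops to a single bond, and C5-C6 drops to a single bond. In the same step C4-C8 rises to a double bond.

B: Where do these atoms sit in the reactant?

A: On one open chain of nine carbons. C7 is the terminal methylene of the diene, and the diene runs on through C4 and C8 to C9. C9 carries a tether of three methylene groups that ends at C6, and C5 is the terminal methylene of the alkene.

B: So diene and alkene belong to one molecule?

A: Yes, the step is intramolecular. Reactant and product are isomers, so nothing enters or leaves.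

B: Does a heteroatom or a formal charge come into it?

A: Neither. Both structures hold carbon and hydrogen alone, and both are neutral.

B: What rings does the product carry?

A: Two. C7, C4, C8, C9, C6 and C5 make a six-membered ring, and its one double bond lies at C4-C8. C9-C6 also closes a five-membered ring with the three methylene groups, and the two rings share that bond.

B: And the stereochemistry as drawn?

A: The reactant has a trans double bond at C8-C9. In the product C9 and C6 are stereocentres, each bearing one hydrogen.

B: What shape does the transition state take?

A: In the calculation its shape is cis.

B: How high does that saddle point stand on the way from the open chain to the two rings?

A: Each number in a solvent rests on single points at the gas-phase geometries, in electronic energy at B3LYP-D3(BJ)/def2-SVP, and is set against the gas phase; the barrier is counted from the minimum at the reactant end of the path; up to 0.5 kcal/mol counts as about the same. The calculation finds a barrier of 19.0 kcal/mol in the gas phase.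

B: The three methylene groups of the tether keep all their bonds in this step.

A: In the conductor-like model acetonitrile raises the barrier by 0.5 kcal/mol and toluene raises it by 0.3 kcal/mol: both count as about the same as in the gas phase. In SMD acetonitrile raises the barrier by 0.4 kcal/mol and toluene raises it by 0.1 kcal/mol: both count as about the same as in the gas phase.

B: The tether links C9 to C6, the two ends of one of the new bonds.

A: The conductor-like model and SMD lie within 0.5 kcal/mol of each other in the barrier, for each solvent. The charges are IAO charges.

B: The labelled atoms are C7, C4, C8 and C9, the four diene carbons, with C5 and C6, the two alkene carbons; at them C7-C5 and C9-C6 form, C4-C8 rises to a double bond, and C7-C4, C8-C9 and C5-C6 each drop to a single bond.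

A: At the transition state the labelled atoms bear about as much charge, signs aside, as at the reactant end of the path. In every 100 steps computed alike whose labelled atoms bear about as much charge, signs aside, at the transition state, acetonitrile in the conductor-like model lowers the barrier in 54, raises it in 13 and leaves it about the same in 33: this step belongs to the 33 with about the same barrier; in SMD acetonitrile leaves this step's barrier about the same.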